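`O=C[C:8]1([C:7](=O)[N:9]=[N+:3]=[N-:6])CC1`

Start with the carbon labelled C8 in `O=C[C:8]1([C:7](=O)[N:9]=[N+:3]=[N-:6])CC1`. It carries an aldehyde group and the carbonyl carbon C7, and its other two bonds go to the two methylene carbons of a ring. That ring is a cyclopropane: three carbons, with nothing on the two methylene carbons but hydrogen. C8 itself has no hydrogen. C7 has a double bond to oxygen and a single bond to N9, and its third neighbour is C8. N9 is the inner end of a chain of three nitrogens, N9, N3 and N6, which make up the azide group. As drawn, N3 has a positive formal charge and N6 a negative one.

This is a single molecule that comes apart into two, and the labelled reaction is `O=C[C:8]1([C:7](=O)[N:9]=[N+:3]=[N-:6])CC1>>[N:6]#[N:3].O=C[C:8]1([N:9]=[C:7]=O)CC1`. C8-C7 breaks and C8-N9 forms, which moves C8, with its ring and its aldehyde group, from carbon to nitrogen. N9-N3 breaks, and the atoms N3 and N6 leave as a molecule of nitrogen, `N#N`, joined by a triple bond. C7-N9 rises to a double bond. C7 keeps its oxygen and now has just two neighbours, and these atoms form the isocyanate group of `O=C=NC1(C=O)CC1`.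

In this product, N9 stands between C7 and the ring carbon C8. The aldehyde group is still on C8, and the cyclopropane ring is still whole. Neither of these groups has a bond that changes in this reaction. The oxygen on C7 stays on C7 from start to end.

58 reactions that we have computed ourselves make up a card of this reaction's class: each, as drawn, a Curtius rearrangement, each with a path that joins its two ends; all of them start from an acyl azide in which a tertiary carbon shifts (Curtius). Energies are electronic energies at ωB97M-V/def2-TZVP//B3LYP-D3(BJ)/def2-SVP in the gas phase; a barrier counts from the minimum at the reactant end of the path. On the card the middle eight tenths of the barriers run from 28.1 kcal/mol to 31.1 kcal/mol, around a median of 29.3 kcal/mol. The card's test on itself: each member is left out in turn and given the median of the others; the mean absolute error is 1.0 kcal/mol, and 95% of the estimates lie within two kcal/mol. For this reaction the estimate, the median of the other members, is 29.3 kcal/mol. The barrier from the calculation itself is 31.6 kcal/mol. This barrier lies over the upper end of the span in which eight of ten of the card's barriers lie. The estimate is 2.3 kcal/mol too low; this miss is larger than the card's mean error, 1.0 kcal/mol. At the saddle point, for C8-N9 the card's middle eight tenths run from 2.16 Å to 2.27 Å, the card's estimate is 2.23 Å, the calculated length 2.12 Å; for C8-C7 the card's middle eight tenths run from 1.57 Å to 1.67 Å, the card's estimate is 1.63 Å, the calculated length 1.57 Å; for N9-N3 the card's middle eight tenths run from 1.77 Å to 1.81 Å, the card's estimate is 1.79 Å, the calculated length 1.80 Å. The saddle point is early, judged by how far the bond changes have come.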